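What sits on the reacting atoms, as drawn in `C1CC1[N+:6](=[CH2:1])[O-:5].CO[C:2](C)=[CH2:7]>>CO[C@@:2]1(C)[O:5][N:6](C2CC2)[CH2:1][CH2:7]1`? C1 is a bare methylene carbon, double-bonded to N6. N6 carries a formal positive charge, the cyclopropyl ring and O5, which bears the formal negative charge. On the other partner, C2 carries a methoxy group and a methyl group, while C7 is the methylene end of the double bond. The bonds C1-C7 and O5-C2 form, and a ring of five atoms closes.

As drawn, from left to right, this step is a 1,3-dipolar cycloaddition of a nitrone to an alkene.

What might one expect from these structures alone? The forecaster reasoned that the unsubstituted C1 would keep the dipole reactive. It reasoned that an electron-rich alkene should pair well with an electron-poor nitrone. The forecaster thought that the substitution at C2 would work against this, and that the barrier should end somewhat below that of a plain alkene. The forecaster argued that trading two pi bonds for two sigma bonds would more than repay the lost delocalization. It also expected the bare C1 to add no penalty in the adduct.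

What has to be fixed before any energy is quoted? Unless the sentence names something else, read every energy as electronic energy at ωB97M-V/def2-TZVP on geometries from B3LYP-D3(BJ)/def2-SVP in the gas phase and every barrier as measured from the separated molecules. How high is the saddle point, then? The calculation gives a barrier of 14.9 kcal/mol at ωB97M-V/def2-TZVP//B3LYP-D3(BJ)/def2-SVP in the gas phase, in electronic energy, above the separated molecules. On the height of this saddle point, the blind forecast of 14.0 kcal/mol for the barrier in electronic energy above the separated molecules at ωB97M-V/def2-TZVP//B3LYP-D3(BJ)/def2-SVP in the gas phase turned out 0.9 kcal/mol too low, which counts as a hit.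

But is that bare electronic energy the barrier that matters? Zero-point energy is the next thing to ask about, and with it the count stands at a barrier of 16.2 kcal/mol at ωB97M-V/def2-TZVP//B3LYP-D3(BJ)/def2-SVP in the gas phase, in electronic energy with zero-point energy, above the separated molecules. The enthalpy of activation is the heat taken up at constant pressure in going from the starting molecules to the saddle point. Its value is a barrier of 15.7 kcal/mol at ωB97M-V/def2-TZVP//B3LYP-D3(BJ)/def2-SVP in the gas phase, in enthalpy, above the separated molecules. What does free energy say? The harmonic treatment yields a barrier of 29.4 kcal/mol at ωB97M-V/def2-TZVP//B3LYP-D3(BJ)/def2-SVP in the gas phase, in free energy (harmonic, 1 atm), above the separated molecules. Do the low modes matter? Their treatment after Grimme brings a barrier of 29.7 kcal/mol at ωB97M-V/def2-TZVP//B3LYP-D3(BJ)/def2-SVP in the gas phase, in free energy (low modes after Grimme, 1 atm), above the separated molecules. Which standard state is meant? With the harmonic modes, the change of state gives a barrier of 27.5 kcal/mol at ωB97M-V/def2-TZVP//B3LYP-D3(BJ)/def2-SVP in the gas phase, in free energy (harmonic, 1 M), above the separated molecules. With the Grimme treatment, the same change gives a barrier of 27.8 kcal/mol at ωB97M-V/def2-TZVP//B3LYP-D3(BJ)/def2-SVP in the gas phase, in free energy (low modes after Grimme, 1 M), above the separated molecules.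

All of these start from the separated molecules. From where else can the count begin? The complex of the two partners offers a second start, and from it the calculation finds a barrier of 17.5 kcal/mol at ωB97M-V/def2-TZVP//B3LYP-D3(BJ)/def2-SVP in the gas phase, in electronic energy, above the complex of the two partners. The same start carries a barrier of 19.5 kcal/mol at ωB97M-V/def2-TZVP//B3LYP-D3(BJ)/def2-SVP in the gas phase, in free energy (low modes after Grimme, 1 M), above the complex of the two partners. How far apart do the two zeros lie? Counted from the complex of the two partners the barrier in electronic energy at B3LYP-D3(BJ)/def2-SVP in the gas phase is 5.1 kcal/mol higher than counted from the separated molecules. Keep basis-set superposition in mind: with a double-zeta basis, partners that sit close use each other's basis functions, so the complex and the saddle point both come out a few kcal/mol too low relative to the separated molecules.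

Where does the step lead? The path ends in a -31.1 kcal/mol reaction energy at ωB97M-V/def2-TZVP//B3LYP-D3(BJ)/def2-SVP in the gas phase, in electronic energy, between the minima at the two ends of the path. The calculation also shows a -25.3 kcal/mol reaction energy at B3LYP-D3(BJ)/def2-SVP in the gas phase, in electronic energy, between the minima at the two ends of the path. The step has a -38.5 kcal/mol reaction energy at ωB97M-V/def2-TZVP//B3LYP-D3(BJ)/def2-SVP in the gas phase, in electronic energy, between the separate, relaxed molecules of the two sides. The blind forecast of -30.0 kcal/mol for the reaction energy in electronic energy between the separate, relaxed molecules of the two sides at ωB97M-V/def2-TZVP//B3LYP-D3(BJ)/def2-SVP in the gas phase turned out 8.5 kcal/mol too high.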